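How far along its path does the saddle point of this step lie, how does that go with the reaction energy, and does the step stand with its class?

At the reactant end of the path, before any bond has started to change, there are two separate molecules, `[CH:6]#[N+:7][NH-:4]` and `C[C:9]#[C:2]c1ccccc1`, and the step as drawn ends in one molecule, `C[c:9]1[nH:4][n:7][cH:6][c:2]1-c1ccccc1`. As drawn, from left to right, this step is a 1,3-dipolar cycloaddition of a nitrile imine to an alkyne.

In `[CH:6]#[N+:7][NH-:4]` three atoms other than hydrogen make an open chain: C6, N7 and N4. C6 carries one hydrogen and is joined to N7 by a triple bond. N7 carries the formal positive charge, bears no hydrogen, and is joined to N4 by a single bond. N4 carries one hydrogen and the formal negative charge. The two ends of this chain, C6 and N4, bear no group beyond their hydrogens.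

In `C[C:9]#[C:2]c1ccccc1` the reacting atoms are the two carbons of the triple bond C2-C9. C2 carries a phenyl group and C9 carries a methyl group. Neither carbon bears a hydrogen.

Two bonds form. C6-C2 is a new bond, and it joins the carbon end of the chain to the carbon that carries the phenyl group. N4-C9 is a new bond, and it joins the nitrogen end of the chain to the carbon that carries the methyl group. As drawn, no bond breaks: C6 stays bonded to N7, N7 stays bonded to N4, and C2 stays bonded to C9. The triple bonds C6-N7 and C2-C9 of the two molecules become bonds of a ring in the product, which runs from C6 to N7, on to N4, on to C9, on to C2 and back to C6.

Every group stays where it was: the hydrogen on C6, the hydrogen on N4, the methyl group on C9 and the phenyl group on C2. N7 still bears no hydrogen, and the product is drawn with no formal charges. At the saddle point the reacting atoms C6, N7, N4, C9 and C2 form a ring of five atoms.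

Energies are electronic, at B3LYP-D3(BJ)/def2-SVP in the gas phase, counted from the complex of the two partners; how far a bond has come means the share made of its change in Wiberg bond order between the path's two ends. The step has a barrier of 15.0 kcal/mol and a reaction energy of -100.1 kcal/mol. The saddle point has C6-C2 at 2.30 Å (bond order 0.23) and N4-C9 at 2.43 Å (bond order 0.19). There the two forming bonds have come 16% of their way on the mean; in its class, 149 steps computed alike, the median is 15% and eight of ten lie between 13% and 17%: this step lies at the upper edge of that span, within a point of its end. Halved at the median of their reaction energies, -107.9 kcal/mol, these steps show a median of 14% at the saddle points of the more downhill half and of 16% in the other half: 2 points apart, the more downhill half the less far along, but step by step the tie is weak (a correlation of +0.44 between reaction energy and progress; under +0.50): in this class the two halves do not part clearly; this step is of the less downhill half. Its class beside two others computed alike, in the order of their median reaction energies; each gives that median and the median of how far the bonds have come at the saddle points: this step's own class, 149 steps: -107.9 kcal/mol, 15%; 614 steps of the kind a hetero-Diels-Alder reaction of a diene with a heterodienophile: -15.4 kcal/mol, 43%; 67 steps of the kind a [1,7]-sigmatropic hydrogen shift: -3.7 kcal/mol, 49%. Eight of ten or more of the steps of this step's class keep within 2 points of its median; allow for as much on a next step of the class.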